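How far along its path does the saddle point of this step lie, and does the step go with the others of its class?

Let us take it slowly and begin with the drawing. The reaction, with its reacting atoms labelled, is `Fc1cccc([C@:4]23O[C@H:3]([CH:6]=[CH:7]2)[C:9](C(F)(F)F)=[C:8]3C(F)(F)F)c1>>Fc1cccc(-[c:4]2o[cH:3][cH:6][cH:7]2)c1.FC(F)(F)[C:9]#[C:8]C(F)(F)F`.

Look at what sits on those atoms. C4 is a bridgehead carbon: it carries a meta-fluorophenyl group, and it is bonded to the bridging oxygen, to C7 and to C8. C3 is the other bridgehead: it carries one hydrogen, and it is bonded to the same oxygen, to C6 and to C9. The two bridgeheads therefore differ, with an aryl group on one and a hydrogen on the other. Next to them, C8 and C9 are joined by a double bond, and each of these two carbons carries a trifluoromethyl group. C6 and C7 are joined by the other double bond, and each of them carries one hydrogen.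

On the right of the arrow stand two molecules. One is a furan with the fluorophenyl group on the ring carbon C4, next to the ring oxygen. The other is an alkyne with a trifluoromethyl group at each end.

The step drawn here, read from left to right, is a retro-Diels-Alder loss of an alkyne from a 7-oxanorbornadiene to a furan.

Now follow the atoms from left to right. Two bonds break: C4-C8 and C3-C9. No new bond forms between atoms that were apart. Those two bonds are the sole links between the alkyne carbons and the furan carbons. The two are unlike as drawn: C4-C8 starts at the carbon with the aryl group, and C3-C9 starts at the carbon with the hydrogen. C8 and C9 leave with their trifluoromethyl groups, and C9-C8 becomes a triple bond. In the ring that stays, C4-C7 rises to a double bond, C6-C3 rises to a double bond, and C7-C6 drops to a single bond. The oxygen is bonded to C3 and to C4 on both sides of the arrow. The furan ring is made of those two carbons, C6, C7 and the oxygen. The aryl group stays on C4, and the hydrogens stay on C3, C6 and C7.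

The question for the calculation is how far C4-C8 and C3-C9 have come at the saddle point.

At B3LYP-D3(BJ)/def2-SVP in the gas phase: electronic energies, counted from the minimum at the reactant end of the path; a bond's progress is the share made of its change in Wiberg bond order between the path's two ends.

The step has a barrier of 28.1 kcal/mol and a reaction energy of +11.0 kcal/mol.

The saddle point in numbers: C4-C8 2.35 Å (bond order 0.27) and C3-C9 2.02 Å (bond order 0.44).

At the saddle point the two breaking bonds have come 62% of their way on the mean; its class, 90 steps computed alike, has a median of 60%, with eight of ten from 59% to 62%: this step lies at the upper edge of that span, within a point of its end.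

Up to a reaction energy of +11.2 kcal/mol, their median, these steps make up the less uphill half, with saddle points at a median of 60%; the other half at 61%: within a point of each other: in this class the two halves do not part; this step is of the less uphill half.

Three classes computed alike, in the order of their median reaction energies, each with that median and with the median of how far the bonds have come at its saddle points: a 1,3-dipolar cycloaddition of a nitrile imine to an alkyne, 149 steps: -107.9 kcal/mol, 15%; a Claisen-type [3,3]-sigmatropic rearrangement of an allyl vinyl or allyl aryl ether, sulfide or amine, 2,117 steps: -16.3 kcal/mol, 44%; this step's class, 90 steps: +11.2 kcal/mol, 60%.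

A next step of this step's class has 2 points to allow for around the class's median: eight of ten or more of its steps keep within that. With the geometries unchanged, a better level, ωB97M-V/def2-TZVP, gives this step a barrier of 35.1 kcal/mol and a reaction energy of +17.0 kcal/mol. At ωB97M-V/def2-TZVP the median reaction energy for this step's class would be about +14 kcal/mol in place of +11.2 kcal/mol.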